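`C[Si](C)(C)C/[N:5]=[CH:9]/[N-:8][N+:2]#[C:4]C`

C4, the carbon at one end of the triple bond to N2, carries a methyl group. N5, the imine nitrogen, carries a trimethylsilylmethyl group, with a methylene carbon between N5 and the silicon. C9, double-bonded to N5 and single-bonded to N8, carries a hydrogen. The five atoms N5, C9, N8, N2 and C4 form an open chain, with a formal positive charge on N2 and a formal negative charge on N8. The reaction as drawn is `C[Si](C)(C)C/[N:5]=[CH:9]/[N-:8][N+:2]#[C:4]C>>C[Si](C)(C)C[n:5]1[c:4](C)[n:2][n:8][cH:9]1`. The two ends of the chain are the atoms that have to meet: C4-N5 forms and closes the ring. The product holds a five-membered ring of three nitrogens and two carbons, and it carries no formal charges. As drawn, C9-N5 drops to a single bond, N8-C9 rises to a double bond and N2-C4 drops from a triple to a double bond. The step drawn here, read from left to right, is a ring closure of an N-imidoyl nitrile imine to a 4H-1,2,4-triazole.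

How high is the barrier to this closure, how much energy separates the two ends of the step, and how far do these numbers differ from level to level? The saddle point and the minima on both sides were optimised at B3LYP-D3(BJ)/def2-SVP in gas phase, and each further level named here is a single point on those structures. What follows is electronic energy at B3LYP-D3(BJ)/def2-SVP in the gas phase, with each barrier counted from the reactant at its lowest located minimum, wherever nothing else is named. For the closure, the calculation gives a barrier of 5.9 kcal/mol in electronic energy above the reactant at its lowest located minimum at B3LYP-D3(BJ)/def2-SVP in the gas phase. The step as a whole comes with a reaction energy of -54.6 kcal/mol in electronic energy between the reactant and the product, each at its lowest located minimum at B3LYP-D3(BJ)/def2-SVP in the gas phase.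

What does a change of basis set alone do to the numbers for this saddle point? On those geometries, the closure comes with a barrier of 4.6 kcal/mol in electronic energy above the reactant at its lowest located minimum at B3LYP-D3(BJ)/6-31G(d)//B3LYP-D3(BJ)/def2-SVP in the gas phase, and the whole step with a reaction energy of -57.0 kcal/mol in electronic energy between the reactant and the product, each at its lowest located minimum at B3LYP-D3(BJ)/6-31G(d)//B3LYP-D3(BJ)/def2-SVP in the gas phase. From B3LYP-D3(BJ)/def2-SVP to B3LYP-D3(BJ)/6-31G(d)//B3LYP-D3(BJ)/def2-SVP the barrier, counted from the reactant at its lowest located minimum, falls by 1.3 kcal/mol; both barriers are in electronic energy in the gas phase.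

And a change of functional, with the basis set of the optimisation kept? On the same geometries, the saddle point stands at a barrier of 6.0 kcal/mol in electronic energy above the reactant at its lowest located minimum at PBE0-D3(BJ)/def2-SVP//B3LYP-D3(BJ)/def2-SVP in the gas phase, and the step carries a reaction energy of -60.0 kcal/mol in electronic energy between the reactant and the product, each at its lowest located minimum at PBE0-D3(BJ)/def2-SVP//B3LYP-D3(BJ)/def2-SVP in the gas phase. From B3LYP-D3(BJ)/def2-SVP to PBE0-D3(BJ)/def2-SVP//B3LYP-D3(BJ)/def2-SVP the barrier, counted from the reactant at its lowest located minimum, moves by 0.1 kcal/mol: the two values count as about the same; both barriers are in electronic energy in the gas phase.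

And a further change of basis set, with this functional retained? On those geometries, the result for the closure is a barrier of 5.5 kcal/mol in electronic energy above the reactant at its lowest located minimum at PBE0-D3(BJ)/def2-TZVP//B3LYP-D3(BJ)/def2-SVP in the gas phase. For the step as a whole, the calculation yields a reaction energy of -59.7 kcal/mol in electronic energy between the reactant and the product, each at its lowest located minimum at PBE0-D3(BJ)/def2-TZVP//B3LYP-D3(BJ)/def2-SVP in the gas phase. From B3LYP-D3(BJ)/def2-SVP to PBE0-D3(BJ)/def2-TZVP//B3LYP-D3(BJ)/def2-SVP the barrier, counted from the reactant at its lowest located minimum, moves by 0.4 kcal/mol: the two values count as about the same; both barriers are in electronic energy in the gas phase.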